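The step as drawn is `[BH3-:5][NH3+:3].Brc1ccc(C[CH:4]=[O:8])cc1>>[BH2:5][NH2:3].Brc1ccc(C[CH2:4][OH:8])cc1`. Which groups sit on or next to the reacting atoms? On the left, boron B5 carries three hydrogens, H5 among them, and nitrogen N3 carries three hydrogens, H3 among them. B5 and N3 are bonded to each other, with a formal negative charge on B5 and a formal positive charge on N3. The other partner, `[O:8]=[CH:4]Cc1ccc(Br)cc1`, is an aldehyde: C4 carries one hydrogen, is double-bonded to O8 and is joined to a methylene group, and that methylene group stands on a benzene ring with bromine para to it.

Where do H5 and H3 end up? In `[OH:8][CH2:4]Cc1ccc(Br)cc1`, the former H5 stands on C4 and the former H3 stands on O8, so the aldehyde has become a primary alcohol. B5 and N3 remain bonded in `BN`, with two hydrogens on each and no formal charge on either.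

Which bonds does that touch? B5-H5 breaks and N3-H3 breaks. H5-C4 forms and H3-O8 forms. C4-O8 drops to a single bond. B5-N3 is a single line on both sides of the arrow as drawn. Two bonds break and two form: the two hydrogens leave neighbouring atoms of one partner and arrive at neighbouring atoms of the other.

Does anything beyond these atoms take part? The methylene group, the benzene ring and the bromine carry no labels and stand the same on both sides. The formal charges on B5 and N3 are gone on the right, and both products are neutral as drawn.

How high is the saddle point between the two ends?

Each number in a solvent rests on single points at the gas-phase geometries, in electronic energy at B3LYP-D3(BJ)/def2-SVP, and is set against the gas phase; the barrier is counted from the complex of the two partners; up to 0.5 kcal/mol counts as about the same. The calculation finds a barrier of 9.1 kcal/mol in the gas phase.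

With the conductor-like model, acetonitrile raises the barrier by 4.4 kcal/mol; toluene raises it by 2.4 kcal/mol. With SMD, acetonitrile raises the barrier by 6.0 kcal/mol; toluene raises it by 2.7 kcal/mol. Between the conductor-like model and SMD the barrier differs most for acetonitrile: by 1.6 kcal/mol, SMD's being the higher.

By charge is meant the IAO charge. The named atoms as drawn are H5, H3, N3 and B5 of `[BH3-:5][NH3+:3]` and C4 and O8 of `[O:8]=[CH:4]Cc1ccc(Br)cc1`, and at them B5-H5 and N3-H3 break, H5-C4 and H3-O8 form, and C4-O8 drops to a single bond. The named atoms bear 0.12 e less charge, whatever its sign, at the transition state than at the reactant end of the path. Of every 100 steps computed alike whose named atoms bear over 0.10 e less charge, signs aside, at the transition state, acetonitrile in the conductor-like model lowers the barrier in 31, leaves it about the same in 36 and raises it in 33: this step is one of the 33 with the higher barrier; in SMD acetonitrile raises this step's barrier.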